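What can be read before any energy is known? The reaction as drawn is `[CH2:7]=[CH:1][CH:5]=[CH2:3].N#Cc1cccc([CH:4]=[O:9])c1>>N#Cc1cccc([C@@H:4]2[CH2:7][CH:1]=[CH:5][CH2:3][O:9]2)c1`. C4 carries one hydrogen, the double bond to O9 and a benzene ring, and that ring bears a cyano group in the meta position. C7 and C3 are the methylene ends of the four-carbon chain, and C1 and C5 between them carry only hydrogen. The step drawn here, read from left to right, is a hetero-Diels-Alder reaction of a diene with a heterodienophile. C7-C4 and C3-O9 are the new bonds. C1-C5 rises to a double bond, while C7-C1, C5-C3 and C4-O9 each drop to a single bond. The reacting atoms form a ring of six at the exo transition state.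

What would one predict from this alone? The forecaster judged an aldehyde carbonyl a poor partner for an unactivated hydrocarbon diene. It reasoned that the orbital match would be weak and that the carbon-oxygen pi bond would resist. The forecaster reasoned that the cyano group would make the carbonyl carbon somewhat more electrophilic. It also thought the diene would have to pay for a planar cisoid arrangement. The uncatalysed climb should therefore be a hard one. For the overall change, the forecaster reasoned that three pi bonds would be traded for two sigma bonds and one new carbon-carbon pi bond. It expected the strong carbon-oxygen pi bond to make this exchange less favourable than one among carbons alone. Lost conjugation between the aldehyde and the ring should cost a little too. The step was still expected to release energy.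

So how high is the climb, and measured how? Energies are given in electronic energy at ωB97M-V/def2-TZVP//B3LYP-D3(BJ)/def2-SVP in the gas phase and a barrier is counted from the separated molecules, unless something else is named. This saddle point carries a barrier of 25.9 kcal/mol in electronic energy above the separated molecules at ωB97M-V/def2-TZVP//B3LYP-D3(BJ)/def2-SVP in the gas phase. The blind forecast of 28.0 kcal/mol for the barrier in electronic energy above the separated molecules at ωB97M-V/def2-TZVP//B3LYP-D3(BJ)/def2-SVP in the gas phase was 2.1 kcal/mol too high.

But must the count begin at the separated pair? The two partners can also sit together in a complex at the start of the path. The other count comes to a barrier of 27.8 kcal/mol in electronic energy above the complex of the two partners at ωB97M-V/def2-TZVP//B3LYP-D3(BJ)/def2-SVP in the gas phase. How far apart do the two zeros lie where the geometries were optimised? Counted from the complex of the two partners the barrier in electronic energy at B3LYP-D3(BJ)/def2-SVP in the gas phase is 3.0 kcal/mol higher than counted from the separated molecules. One caution: in a basis of this size each partner borrows the other's basis functions once the two are close, which lowers the complex and the transition state by a few kcal/mol against the separated molecules (basis-set superposition).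

What remains to be asked once the structures stay fixed and only the level changes? With the saddle point and the minima on both sides kept as optimised at B3LYP-D3(BJ)/def2-SVP, the barrier in electronic energy above the separated molecules in the gas phase comes to 20.7 kcal/mol at B3LYP-D3(BJ)/def2-SVP, 23.9 kcal/mol at B3LYP-D3(BJ)/def2-TZVP, 18.5 kcal/mol at PBE0-D3(BJ)/def2-SVP, 20.6 kcal/mol at PBE0-D3(BJ)/def2-TZVP and 25.9 kcal/mol at ωB97M-V/def2-TZVP. Taking the changes one at a time, set against B3LYP-D3(BJ)/def2-SVP, B3LYP-D3(BJ)/def2-TZVP//B3LYP-D3(BJ)/def2-SVP raises the barrier, counted from the separated molecules, by 3.2 kcal/mol; both barriers are in electronic energy in the gas phase. Set against B3LYP-D3(BJ)/def2-SVP, PBE0-D3(BJ)/def2-SVP//B3LYP-D3(BJ)/def2-SVP lowers the barrier, counted from the separated molecules, by 2.2 kcal/mol; both barriers are in electronic energy in the gas phase. For the remaining pair, set against B3LYP-D3(BJ)/def2-SVP, PBE0-D3(BJ)/def2-TZVP//B3LYP-D3(BJ)/def2-SVP moves the barrier, counted from the separated molecules, by 0.1 kcal/mol: the two values count as about the same; both barriers are in electronic energy in the gas phase.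

Where does the step lead? The calculation gives a -25.6 kcal/mol reaction energy in electronic energy between the separate, relaxed molecules of the two sides at ωB97M-V/def2-TZVP//B3LYP-D3(BJ)/def2-SVP in the gas phase. The blind forecast of -16.0 kcal/mol for the reaction energy in electronic energy between the separate, relaxed molecules of the two sides at ωB97M-V/def2-TZVP//B3LYP-D3(BJ)/def2-SVP in the gas phase was 9.6 kcal/mol too high. The path ends with a -23.8 kcal/mol reaction energy in electronic energy between the minima at the two ends of the path at ωB97M-V/def2-TZVP//B3LYP-D3(BJ)/def2-SVP in the gas phase. A second figure is a -20.9 kcal/mol reaction energy in electronic energy between the minima at the two ends of the path at B3LYP-D3(BJ)/def2-SVP in the gas phase.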